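`Clc1ccc(/[CH:2]=[S+:1]/[O-:8])cc1.FC(F)(F)[C:7]#[CH:5]>>FC(F)(F)[C:7]1=[CH:5][C@H:2](c2ccc(Cl)cc2)[S:1][O:8]1`

`Clc1ccc(/[CH:2]=[S+:1]/[O-:8])cc1.C1CC1[C:7]#[CH:5]>>Clc1ccc([C@H:2]2[S:1][O:8][C:7](C3CC3)=[CH:5]2)cc1`

Taken from left to right as drawn, the one reaction is a 1,3-dipolar cycloaddition of a sulfine (a thiocarbonyl oxide) to an alkyne and so is the other.

A single group separates the two structures: on C7 the trifluoromethyl member carries a trifluoromethyl group where the cyclopropyl member carries a cyclopropyl group. The left-hand side of each reaction holds two molecules. One is the same sulfine in both members: C2 bears a hydrogen and a chlorophenyl ring and is doubly bonded to S1, and S1 carries O8, with a formal positive charge on S1 and a formal negative charge on O8. The other is a terminal alkyne, with C5 bearing hydrogen and C7 bearing the group that varies. The right-hand side of each reaction holds one molecule, a ring of five atoms running C2, C5, C7, O8, S1 and back to C2, with the formal charges gone. This ring has two bonds that the left-hand side lacks: C2-C5 forms and O8-C7 forms. No bond between two labelled atoms is lost outright. C2-S1 drops to a single bond, and C5-C7, triple on the left-hand side, is double on the right-hand side. The varied group stands on C7 on each side, so it sits directly on an atom whose bonds change: on the alkyne end on the left-hand side, and on the ring carbon joined to O8 and C5 on the right-hand side.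

Right-hand side less left-hand side, taken between the separate, relaxed molecules of the two sides: that is either member's reaction energy; reactants and products keep the structures optimised at B3LYP-D3(BJ)/def2-SVP, where their harmonic frequencies are computed as well; two reaction energies within 1.0 kcal/mol of each other are too close to call; otherwise the more negative one is named as the lower; the reaction energies compared come from the single level B3LYP-D3(BJ)/def2-SVP, for the gas phase; in the zero-point-corrected energy each molecule's electronic energy is raised by the zero-point energy of its harmonic vibrations. The trifluoromethyl member has a reaction energy of -65.6 kcal/mol in electronic energy, the cyclopropyl member one of -62.4 kcal/mol; the difference comes to 3.2 kcal/mol, and the lower value belongs to the trifluoromethyl member. For the reaction energy in the zero-point-corrected energy the calculation returns -61.5 kcal/mol for the trifluoromethyl member and -58.1 kcal/mol for the cyclopropyl member; the trifluoromethyl member's reaction energy is the lower of the two, by 3.4 kcal/mol. On paper, the cyclopropyl member's reaction forwards and the trifluoromethyl member's backwards add up to an exchange, whose energy is the cyclopropyl member's reaction energy less the trifluoromethyl member's. From electronic energy to the zero-point-corrected energy, +4.1 kcal/mol is the shift of the trifluoromethyl member's reaction energy and +4.3 kcal/mol that of the cyclopropyl member's; with its sign, the difference is +3.2 kcal/mol before and +3.4 kcal/mol after the change, 0.2 kcal/mol apart. From 461 reactions of this class 566 pairs were formed and counted: this change of the kind of energy shifts a reaction energy by 4.3 kcal/mol and the difference within a pair by 0.2 kcal/mol, median sizes; in eight pairs out of ten the difference changes by at most 0.3 kcal/mol; ranking is possible in electronic energy for 435 pairs: in the zero-point-corrected energy the ranking comes out the same in 422, opposite in none, too close to call in 13; this pair was itself counted. For one more pair from the class, the difference in electronic energy serves as the estimate in the zero-point-corrected energy, to within 0.3 kcal/mol eight times out of ten; the ranking is kept in 422 of 435 ranked pairs; single reaction energies are shifted at least twice as much, 4.3 kcal/mol against 0.2 kcal/mol in the median; the counts compare one setting with the other and give no verdict on the harmonic treatment. This pair's own difference changes by 0.2 kcal/mol between the two settings, within the rule's 0.3 kcal/mol; the trifluoromethyl member stays the lower member, in electronic energy and in the zero-point-corrected energy.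

How often such an estimate holds was counted on some computed cases of the class; for further cases it may hold less often.

Oxidised sulfur needs a larger basis than def2-SVP. With the geometries unchanged, a better level, ωB97M-V/def2-TZVP, gives electronic reaction energies of -56.2 kcal/mol for the trifluoromethyl member and -53.6 kcal/mol for the cyclopropyl member.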